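The left side of `F[C:3]1=[CH:6][CH2:8][N:5]=[N:7][CH2:4]1>>F[C:3]([CH:6]=[CH2:8])=[CH2:4].[N:5]#[N:7]` is a six-membered ring of four carbons and two nitrogens, with one substituent: a fluorine on C3. C3 is a vinyl carbon, double-bonded to C6, which carries one hydrogen. On the other side of C3 stands the methylene carbon C4, and on the other side of C6 stands the methylene carbon C8. These two methylene groups hold the nitrogens: C4 is bonded to N7, C8 is bonded to N5, and N5 and N7 are joined by a double bond. So each nitrogen has one carbon neighbour and one nitrogen neighbour, and neither bears a hydrogen. The ring is lopsided in one respect: C4 stands next to the carbon with the fluorine, and C8 stands next to the carbon with the hydrogen.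

Now the right side. The nitrogens leave as dinitrogen, `[N:5]#[N:7]`, and the four carbons stay in one open chain, the diene `[CH2:8]=[CH:6][C:3](=[CH2:4])F`, which runs C4, C3, C6, C8 in the same order as in the ring. The fluorine stays on C3, now an inner carbon of the chain, and C4 and C8 are its two methylene ends. Two ring bonds break, both of them carbon-nitrogen single bonds: C8-N5 and C4-N7. No bond forms between atoms that were apart; everything else is a change of order along bonds already drawn. On the left, C3 and C6 share the double bond of the ring; on the right, that pair is joined by a single bond, and the double bonds lie between C3 and C4 and between C6 and C8.

What does it take to pull this ring apart?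

Energies are electronic, at B3LYP-D3(BJ)/def2-SVP; the barrier is counted from the minimum at the reactant end of the path; each number in a solvent rests on single points at the gas-phase geometries and is set against the gas phase; 0.5 kcal/mol or less counts as about the same. The calculation finds a barrier of 9.4 kcal/mol in the gas phase for this loss of dinitrogen from the ring. For acetonitrile, the conductor-like model raises the barrier by 1.7 kcal/mol; SMD raises it by 2.5 kcal/mol. For toluene, the conductor-like model raises the barrier by 1.0 kcal/mol; SMD raises it by 1.5 kcal/mol. In the conductor-like model the barrier comes out 0.7 kcal/mol higher in acetonitrile than in toluene. Charges are IAO charges. The labelled atoms are the ring carbons C3, C4, C6 and C8 and the ring nitrogens N5 and N7; at them C8-N5 and C4-N7 break, C8-C6 and C3-C4 rise to double bonds, C6-C3 drops to a single bond, and N7-N5 rises to a triple bond. At the transition state the labelled atoms bear about as much charge, signs aside, as at the reactant end of the path. Take 100 steps computed alike whose labelled atoms bear about as much charge, signs aside, at the transition state: acetonitrile in the conductor-like model lowers the barrier in 51 of them, leaves it about the same in 33 and raises it in 16; this step is among the 16 with the higher barrier; in SMD acetonitrile raises this step's barrier.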